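In the reactant `[H]/[O+:1]=[C-:6]/[CH:8](C)CO` the reacting carbon C6 is drawn with a formal negative charge and is doubly bonded to a protonated oxygen, O1, which carries the formal positive charge. Its only other neighbour is C8. That carbon bears four different things: a methyl group, a hydroxymethyl group, C6 itself and the hydrogen H8. The product `C/[C:8](CO)=[CH:6]/[OH:1]` keeps the hydroxyl group on C6 and shows H8 attached there. Two bonds to hydrogen are therefore at issue. C6-H8 forms and C8-H8 breaks, and the three atoms involved close a ring of three at the saddle point. In the drawing, C8-C6 rises to a double bond and C6-O1 drops to a single bond.

The forecaster pictured H8 bridging the two carbons as it moves across. It reasoned that donation from the hydroxyl oxygen into C6 should make the carbon less eager for the hydrogen, and that this would push the barrier up. It thought that the methyl and hydroxymethyl groups on C8 would steady positive character developing there, and that this would bring the barrier down again somewhat. On geometry, the forecaster expected a fairly symmetric arrangement. It argued that stretching the old bond should cost more bond order than the approach of H8 to C6 would return, so the breaking bond was expected to be further along.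

How does the bridging hydrogen sit between the two carbons? The calculation gives 1.31 Å for C6-H8 and 1.36 Å for C8-H8 at the transition state. For the new bond, the forecast of 1.40 Å for C6-H8 came out 0.09 Å too long, which counts as a hit. For the old one, the forecast of 1.30 Å for C8-H8 came out 0.06 Å too short, which counts as a hit.

Distances alone leave open how far each bond has changed, and a convention is needed here: bond orders are Wiberg bond orders in the IAO basis and charges are IAO charges, at B3LYP-D3(BJ)/def2-SVP. By that count the calculation finds that C6-H8 stands at 50% of its change in bond order at the transition state, while C8-H8 stands at 53% of its change in bond order. On the relative progress of the pair, the blind forecast that C8-H8 would be further along than C6-H8 at the transition state does not hold: at the transition state, C8-H8 and C6-H8 are about equally far along. The carbon skeleton takes part as well, and the calculation gives a bond order of 1.41 for C8-C6 at the transition state alongside a bond order of 1.11 for C6-O1.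

The energies remain, with this convention: unless something else is named, an energy here is an electronic energy at ωB97M-V/def2-TZVP on geometries from B3LYP-D3(BJ)/def2-SVP in the gas phase, and a barrier is counted from the minimum at the reactant end of the path. The step ends, according to the calculation, with a reaction energy of -40.7 kcal/mol in electronic energy between the minima at the two ends of the path at ωB97M-V/def2-TZVP//B3LYP-D3(BJ)/def2-SVP in the gas phase. For the height of the climb, the calculation finds that the same saddle point gives a barrier in electronic energy above the minimum at the reactant end of the path in the gas phase of 17.0 kcal/mol at B3LYP-D3(BJ)/def2-SVP, 17.3 kcal/mol at M06-2X/def2-TZVP and 17.9 kcal/mol at ωB97M-V/def2-TZVP. On this quantity, the blind forecast of 21.0 kcal/mol for the barrier in electronic energy above the minimum at the reactant end of the path at ωB97M-V/def2-TZVP//B3LYP-D3(BJ)/def2-SVP in the gas phase came out 3.1 kcal/mol too high.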